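The bonds to be made and broken can be read from `CN(C)/[CH:4]=[CH:7]/[O:2][CH2:5]/[CH:3]=[CH:1]/C>>CN(C)[C@H:4]([C@H:1](C)[CH:3]=[CH2:5])[CH:7]=[O:2]`: C4-C1 forms and O2-C5 breaks. One carbon-carbon bond is made and one carbon-oxygen bond is lost.

Where do these atoms stand in the reactant? The reactant is `CN(C)/[CH:4]=[CH:7]/[O:2][CH2:5]/[CH:3]=[CH:1]/C`, and it holds no ring. C4 bears the dimethylamino group and is double-bonded to C7. C7 is bonded to O2, O2 to the methylene carbon C5, and C5 to C3. C3 is double-bonded to C1, which bears the methyl group. Four atoms lie between C4 and C1 as drawn: C7, O2, C5 and C3. Both double bonds are drawn trans.

What must happen to the other bonds? The valences settle this. C4 takes C1 as a new partner, so C4-C7 drops to a single bond. C1 takes C4 as a new partner, so C3-C1 drops to a single bond. With O2 parted from C5, C7-O2 rises to a double bond. With C5 parted from O2, C5-C3 rises to a double bond. No bond to hydrogen changes, the dimethylamino group stays on C4, and the methyl group stays on C1.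

What stands at the end of the step? The product is `CN(C)[C@H:4]([C@H:1](C)[CH:3]=[CH2:5])[CH:7]=[O:2]`. C7 and O2 now make up an aldehyde group, and C3 and C5 make up a vinyl group with a methylene end. C4 carries the dimethylamino group, the aldehyde group and C1. C1 carries the methyl group, the vinyl group and C4. Both are stereocentres as drawn. The reactant holds two double bonds, both between carbons, and the product also holds two, one between carbon and oxygen and one between carbons.

What shape do the reacting atoms take on the way? At the saddle point C1, C3, C5, O2, C7 and C4 form a ring of six atoms, and this ring is a boat.

How high is the barrier to that saddle point?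

Each number in a solvent rests on single points at the gas-phase geometries, in electronic energy at B3LYP-D3(BJ)/def2-SVP, and is set against the gas phase; the barrier is counted from the minimum at the reactant end of the path; up to 0.5 kcal/mol counts as about the same. The calculation gives a barrier of 22.4 kcal/mol in the gas phase. For acetonitrile, the conductor-like model lowers the barrier by 2.4 kcal/mol; SMD lowers it by 1.6 kcal/mol. For toluene, the conductor-like model lowers the barrier by 1.2 kcal/mol; SMD lowers it by 0.9 kcal/mol. Of the two solvents in the conductor-like model, acetonitrile gives the lower barrier, by 1.2 kcal/mol.

Charges are IAO charges. The labelled atoms are C1, C3, C5, O2, C7 and C4 of the drawn chain, and at them C4-C1 forms, O2-C5 breaks, C7-O2 rises to a double bond, C5-C3 rises to a double bond, C4-C7 drops to a single bond and C3-C1 drops to a single bond. Signs aside, the labelled atoms bear 0.25 e more charge at the transition state than at the reactant end of the path. Of every 100 steps computed alike whose labelled atoms bear over 0.10 e more charge, signs aside, at the transition state, acetonitrile in the conductor-like model lowers the barrier in 73, leaves it about the same in 20 and raises it in 7: this step is one of the 73 with the lower barrier; in SMD acetonitrile lowers this step's barrier. With the geometries unchanged, a better level, ωB97M-V/def2-TZVP, gives this step a gas-phase barrier of 32.2 kcal/mol.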